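What can be read from the drawing alone, before any number enters? In `CC[C:7]#[N+:2][CH2-:1].COC[C:9]#[CH:5]>>CC[C:7]1=[N:2][CH2:1][CH:5]=[C:9]1COC`, an ethyl group sits on C7, N2 stands between C7 and the methylene end C1, and the formal negative charge rests on C1 beside the formal positive charge on N2. In the other partner, C5 is the terminal alkyne carbon, still carrying its hydrogen, and C9 bears the methoxymethyl group. Two bonds form, C7-C9 and C1-C5. The product `CCC1=NCC=C1COC` is a five-membered ring.

The step drawn here, read from left to right, is a 1,3-dipolar cycloaddition of a nitrile ylide to an alkyne.

How high is the barrier of this step? Is that a single number, or does it depend on the kind of energy, the level and the medium in which it is quoted? A height needs stated terms. Unless the sentence names something else, read every energy as electronic energy at ωB97M-V/def2-TZVP on geometries from B3LYP-D3(BJ)/def2-SVP in the gas phase and every barrier as measured from the separated molecules. On those terms the step has a barrier of 5.5 kcal/mol above the separated molecules, in electronic energy at ωB97M-V/def2-TZVP//B3LYP-D3(BJ)/def2-SVP in the gas phase.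

What happens once zero-point energy enters? The step then has a barrier of 6.3 kcal/mol above the separated molecules, in electronic energy with zero-point energy at ωB97M-V/def2-TZVP//B3LYP-D3(BJ)/def2-SVP in the gas phase. Stated as a shift, going from electronic energy to electronic energy with zero-point energy at B3LYP-D3(BJ)/def2-SVP in the gas phase moves the barrier, counted from the separated molecules, by 0.8 kcal/mol: the two values count as about the same. What of enthalpy? The calculation places the saddle point at a barrier of 6.1 kcal/mol above the separated molecules, in enthalpy at ωB97M-V/def2-TZVP//B3LYP-D3(BJ)/def2-SVP in the gas phase. As a shift, going from electronic energy to enthalpy at B3LYP-D3(BJ)/def2-SVP in the gas phase moves the barrier, counted from the separated molecules, by 0.6 kcal/mol: the two values count as about the same.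

Free energy comes next, and its treatment has to be named each time. The harmonic treatment gives a barrier of 17.9 kcal/mol above the separated molecules, in free energy (harmonic, 1 atm) at ωB97M-V/def2-TZVP//B3LYP-D3(BJ)/def2-SVP in the gas phase. Stated as a shift, going from electronic energy to free energy (harmonic, 1 atm) at B3LYP-D3(BJ)/def2-SVP in the gas phase raises the barrier, counted from the separated molecules, by 12.4 kcal/mol. What if the low modes are handled after Grimme? The step then shows a barrier of 18.9 kcal/mol above the separated molecules, in free energy (low modes after Grimme, 1 atm) at ωB97M-V/def2-TZVP//B3LYP-D3(BJ)/def2-SVP in the gas phase. As a shift, going from electronic energy to free energy (low modes after Grimme, 1 atm) at B3LYP-D3(BJ)/def2-SVP in the gas phase raises the barrier, counted from the separated molecules, by 13.4 kcal/mol.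

One choice remains open in any free energy. The standard state of a free energy for dissolved molecules is the fixed reference concentration at which every species is taken to stand. With that reference, the harmonic treatment gives a barrier of 16.0 kcal/mol above the separated molecules, in free energy (harmonic, 1 M) at ωB97M-V/def2-TZVP//B3LYP-D3(BJ)/def2-SVP in the gas phase. The treatment after Grimme gives a barrier of 17.0 kcal/mol above the separated molecules, in free energy (low modes after Grimme, 1 M) at ωB97M-V/def2-TZVP//B3LYP-D3(BJ)/def2-SVP in the gas phase.

And what does a change of level do while the structures stay untouched? Level after level on the same structures (the saddle point and the minima on both sides, from B3LYP-D3(BJ)/def2-SVP), the barrier in electronic energy above the separated molecules in the gas phase reads 3.2 kcal/mol at B3LYP-D3(BJ)/def2-SVP, 4.6 kcal/mol at B3LYP-D3(BJ)/def2-TZVP, 5.1 kcal/mol at M06-2X/6-311+G(d,p), 2.1 kcal/mol at PBE0-D3(BJ)/def2-SVP and 5.5 kcal/mol at ωB97M-V/def2-TZVP. Each can be taken singly. Set against B3LYP-D3(BJ)/def2-SVP, B3LYP-D3(BJ)/def2-TZVP//B3LYP-D3(BJ)/def2-SVP raises the barrier, counted from the separated molecules, by 1.4 kcal/mol; both barriers are in electronic energy in the gas phase. Next, set against B3LYP-D3(BJ)/def2-SVP, M06-2X/6-311+G(d,p)//B3LYP-D3(BJ)/def2-SVP raises the barrier, counted from the separated molecules, by 1.9 kcal/mol; both barriers are in electronic energy in the gas phase. Then, set against B3LYP-D3(BJ)/def2-SVP, PBE0-D3(BJ)/def2-SVP//B3LYP-D3(BJ)/def2-SVP lowers the barrier, counted from the separated molecules, by 1.1 kcal/mol; both barriers are in electronic energy in the gas phase.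

What does a surrounding continuum do to the barrier? The barrier, counted from the separated molecules, rises by 1.3 kcal/mol on the way from the gas phase into a conductor-like polarizable continuum model of acetonitrile, at B3LYP-D3(BJ)/def2-SVP, in electronic energy. Beside that, the barrier, counted from the separated molecules, rises by 1.4 kcal/mol on the way from the gas phase into the SMD (solvation model based on density) continuum model of acetonitrile, at B3LYP-D3(BJ)/def2-SVP, in electronic energy. A second medium has to be asked about as well. There, the barrier, counted from the separated molecules, moves by 0.8 kcal/mol on the way from the gas phase into a conductor-like polarizable continuum model of toluene, at B3LYP-D3(BJ)/def2-SVP, in electronic energy: the two values count as about the same. With the other model, the barrier, counted from the separated molecules, rises by 1.1 kcal/mol on the way from the gas phase into the SMD (solvation model based on density) continuum model of toluene, at B3LYP-D3(BJ)/def2-SVP, in electronic energy.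

Where does the step lead?

The path ends with a reaction energy that comes to -94.5 kcal/mol between the minima at the two ends of the path, in electronic energy at ωB97M-V/def2-TZVP//B3LYP-D3(BJ)/def2-SVP in the gas phase. It also shows a reaction energy that comes to -90.9 kcal/mol between the minima at the two ends of the path, in electronic energy at B3LYP-D3(BJ)/def2-SVP in the gas phase.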